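I start with the drawing: `CO/[CH:6]=[CH:9]/[CH:4]=[CH2:3].C[C:5](C=O)=[CH2:2]>>CO[C@H:6]1[CH:9]=[CH:4][CH2:3][C@:5](C)(C=O)[CH2:2]1`. C6 carries a methoxy group. C5 carries a methyl group and a formyl group. C2 and C3 are bare methylene ends. Two bonds must form: C3-C5 and C6-C2. C4-C9 rises to a double bond. C3-C4, C9-C6 and C5-C2 each drop to a single bond. The product holds one ring of six atoms, and I commit to that reading.

The step drawn here, read from left to right, is a Diels-Alder reaction.

What height should I look for? The forecaster reasoned that the methoxy group would raise the filled frontier orbital of the diene. The forecaster reasoned that the aldehyde group would lower the empty frontier orbital of the dienophile. The two partners should therefore be well matched. Two features were expected to push the barrier up again. I look at the orientation: C6 goes to C2, and C3 goes to C5. The forecaster judged this orientation weaker in orbital coefficient matching than the alternative. C5 would also become a quaternary centre, and the forecaster reasoned that its methyl group would hinder the approaching diene terminus.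

I turn to the energy of the whole step. The forecaster reasoned that two pi bonds becoming two sigma bonds should release a great deal of energy. Lost conjugation in both partners should give some of that back, and the quaternary centre should add a further cost.

Now I need numbers. What follows is electronic energy at ωB97M-V/def2-TZVP on geometries from B3LYP-D3(BJ)/def2-SVP in the gas phase, with each barrier counted from the separated molecules, wherever nothing else is named. The calculation finds a barrier of 21.7 kcal/mol above the separated molecules, in electronic energy at ωB97M-V/def2-TZVP//B3LYP-D3(BJ)/def2-SVP in the gas phase. The blind forecast of 19.5 kcal/mol for the barrier in electronic energy above the separated molecules at ωB97M-V/def2-TZVP//B3LYP-D3(BJ)/def2-SVP in the gas phase lies 2.2 kcal/mol under the calculated value.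

I keep this saddle point and change the kind of energy. Zero-point energy comes in here, and I get a barrier of 23.0 kcal/mol above the separated molecules, in electronic energy with zero-point energy at ωB97M-V/def2-TZVP//B3LYP-D3(BJ)/def2-SVP in the gas phase. Enthalpy brings a barrier of 22.3 kcal/mol above the separated molecules, in enthalpy at ωB97M-V/def2-TZVP//B3LYP-D3(BJ)/def2-SVP in the gas phase.

Free energy is next, and I take it in two treatments. The harmonic one yields a barrier of 35.9 kcal/mol above the separated molecules, in free energy (harmonic, 1 atm) at ωB97M-V/def2-TZVP//B3LYP-D3(BJ)/def2-SVP in the gas phase. The other yields a barrier of 36.6 kcal/mol above the separated molecules, in free energy (low modes after Grimme, 1 atm) at ωB97M-V/def2-TZVP//B3LYP-D3(BJ)/def2-SVP in the gas phase.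

A standard state is the reference concentration at which a species' free energy is counted. Switching it, I read a barrier of 34.0 kcal/mol above the separated molecules, in free energy (harmonic, 1 M) at ωB97M-V/def2-TZVP//B3LYP-D3(BJ)/def2-SVP in the gas phase. The matching value is a barrier of 34.7 kcal/mol above the separated molecules, in free energy (low modes after Grimme, 1 M) at ωB97M-V/def2-TZVP//B3LYP-D3(BJ)/def2-SVP in the gas phase.

Now I hold the structures still and swap the method. Keeping the structures of the saddle point and of the minima on both sides as B3LYP-D3(BJ)/def2-SVP gave them, the barrier in electronic energy above the separated molecules in the gas phase is 15.1 kcal/mol at B3LYP-D3(BJ)/def2-SVP, 21.0 kcal/mol at M06-2X/def2-TZVP, 13.2 kcal/mol at PBE0-D3(BJ)/def2-SVP, 19.1 kcal/mol at ωB97X-D/def2-SVP and 21.7 kcal/mol at ωB97M-V/def2-TZVP. I take the shifts one at a time. In electronic energy in the gas phase, the change from B3LYP-D3(BJ)/def2-SVP to M06-2X/def2-TZVP//B3LYP-D3(BJ)/def2-SVP raises the barrier, counted from the separated molecules, by 5.9 kcal/mol. In electronic energy in the gas phase, the change from B3LYP-D3(BJ)/def2-SVP to PBE0-D3(BJ)/def2-SVP//B3LYP-D3(BJ)/def2-SVP lowers the barrier, counted from the separated molecules, by 1.9 kcal/mol. In electronic energy in the gas phase, the change from B3LYP-D3(BJ)/def2-SVP to ωB97X-D/def2-SVP//B3LYP-D3(BJ)/def2-SVP raises the barrier, counted from the separated molecules, by 4.0 kcal/mol.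

Where does the step lead? The path ends at a reaction energy of -39.7 kcal/mol between the minima at the two ends of the path, in electronic energy at ωB97M-V/def2-TZVP//B3LYP-D3(BJ)/def2-SVP in the gas phase. The same minima show a reaction energy of -33.6 kcal/mol between the minima at the two ends of the path, in electronic energy at B3LYP-D3(BJ)/def2-SVP in the gas phase. The two sides have a reaction energy of -38.1 kcal/mol between the separate, relaxed molecules of the two sides, in electronic energy at ωB97M-V/def2-TZVP//B3LYP-D3(BJ)/def2-SVP in the gas phase. The blind forecast of -38.0 kcal/mol for the reaction energy in electronic energy between the separate, relaxed molecules of the two sides at ωB97M-V/def2-TZVP//B3LYP-D3(BJ)/def2-SVP in the gas phase lies 0.1 kcal/mol over the calculated value and counts as a hit.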